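The bonds to make and break can be read from the drawn reaction of the bromo member, `Br[C:5]#[N+:6][O-:4].CC[C:7](C(C)(C)C)=[S:9]>>CC[C@@:7]1(C(C)(C)C)[O:4][N:6]=[C:5](Br)[S:9]1`. Two bonds form: C5-S9 and O4-C7. S9-C7 drops to a single bond, and the triple bond C5-N6 ends as a double bond. The product holds C7, O4, N6, C5 and S9 in a ring of five atoms, with C7 carrying the ethyl and tert-butyl groups.

The sulfur partner is the same in both reactions: `CC[C:7](=[S:9])C(C)(C)C`. The one change is the group on C5 of the other partner, bromine in `[O-:4][N+:6]#[C:5]Br` and hydrogen in `[CH:5]#[N+:6][O-:4]`. That group sits directly on an atom that gains a bond, the new C5-S9 bond. The other new bond, O4-C7, lies at the other end of the partner, with N6 between C5 and O4.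

Two plain questions come from this swap. What does putting bromine in place of hydrogen on C5 do to the barrier? And what does it do at the transition state, at the atom that carries the group and at the other end?

Barriers are counted from the separated molecules; unless something else is named they are given in electronic energy, in the gas phase, at ωB97M-V/def2-TZVP//B3LYP-D3(BJ)/def2-SVP. On the barrier itself, from the hydrogen member to the bromo member the barrier in electronic energy above the separated molecules at ωB97M-V/def2-TZVP//B3LYP-D3(BJ)/def2-SVP in the gas phase goes down by 3.2 kcal/mol, from 4.8 kcal/mol to 1.6 kcal/mol.

Now the transition states of the two members. By bond order is meant the Wiberg bond order in the IAO basis, by charge the IAO charge, at B3LYP-D3(BJ)/def2-SVP. As for the place of these structures on the path, the transition state is early in both members.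

The group stands on C5. The bond to ask about next is C5-S9, and then O4-C7. How far have these two bonds come in the bromo member and in the hydrogen member? What charge sits on C5, the atom with the group, and on its new neighbour S9? What charge sits on O4 and C7 at the other end? How evenly do the two new bonds go? Set side by side, the two members are about the same in the mean share of their change in bond order that the two forming bonds have made, the charge on C5, the charge on O4, the charge on S9, the charge on C7 and the synchronicity, all at the transition state.

The end of the step comes next, with the ring closed and the molecules relaxed. For the two products, the reaction energy in electronic energy between the separate, relaxed molecules of the two sides at ωB97M-V/def2-TZVP//B3LYP-D3(BJ)/def2-SVP in the gas phase for the bromo member, -55.2 kcal/mol, is lower than that for the hydrogen member, -48.3 kcal/mol.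

A final look goes back to the barriers of the two members: the barrier in electronic energy above the separated molecules at B3LYP-D3(BJ)/def2-SVP in the gas phase for the hydrogen member, 0.6 kcal/mol, is higher than that for the bromo member, -2.8 kcal/mol.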